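`CC(C)/[CH:2]=[S+:6]/[O-:5].C/[CH:1]=[CH:4]/c1ccco1`

C2-C1 and O5-C4 are the two bonds I have to make in `CC(C)/[CH:2]=[S+:6]/[O-:5].C/[CH:1]=[CH:4]/c1ccco1>>CC(C)[C@@H:2]1[S:6][O:5][C@H:4](c2ccco2)[C@H:1]1C`. The step drawn here, read from left to right, is a 1,3-dipolar cycloaddition of a sulfine (a thiocarbonyl oxide) to an alkene. This sulfine has two forms, and this step starts from the one with the larger group on carbon across from the oxygen; its barrier and reaction energy count from that form alone. I go through the drawing atom by atom. C1-C4 drops to a single bond. C2-S6 drops to a single bond. S6-O5 is drawn single on both sides. I sort the atoms: partner A is `CC(C)/[CH:2]=[S+:6]/[O-:5]`, which bears C2, O5 and S6, and partner B is `C/[CH:1]=[CH:4]/c1ccco1`, which bears C1 and C4. An isopropyl group sits on C2. A methyl group sits on C1. A furan ring sits on C4. C2, S6, O5, C4 and C1 close into a ring of five atoms in the product. Do C2-C1 and O5-C4 form in one motion? Which one changes first? Which partner gives up electrons? What does the climb cost, and where does the step end? I settle these in turn.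

I go to the saddle point. The methyl group is my reference on the alkene, and the transition state is exo. Its geometry shows lengths of 2.07 Å for C2-C1 and 2.74 Å for O5-C4 at the transition state. For scale, I set beside them C2-C1 measuring 1.55 Å at the product end of the path and O5-C4 measuring 1.44 Å. I need a yardstick for progress: by bond order is meant the Wiberg bond order in the IAO basis, by charge the IAO charge. Which new bond has come further? C2-C1 stands at 48% of its change in bond order at the transition state, and O5-C4 stands at 13% of its change in bond order. What of the old bonds at this point? I read C1-C4 with a bond order of 1.40, C2-S6 with a bond order of 1.24 and S6-O5 with a bond order of 1.19. I place the saddle on the path: this is an early transition state, and on average the two forming bonds stand at 30% of their change in bond order at the transition state.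

Now the sequence. Along the path C2-C1 changes before O5-C4. I take the shape of the path next: the path runs in two stages through a single transition state, with no minimum between them. I check the motion across the saddle. It carries a single imaginary frequency of 336i cm-1, and of the stretching of the two forming bonds in the imaginary mode, C2-C1 makes up 95%. Now the electrons. Partner B has given up 0.12 e of charge at the transition state, and partner A has taken up 0.12 e of charge at the transition state.

Now the cost. Read every energy as free energy (low modes after Grimme, 1 M) at B3LYP-D3(BJ)/def2-SVP in the gas phase unless the sentence names something else, and every barrier as measured from the separated molecules. How high is the climb? The calculation gives a barrier in free energy (low modes after Grimme, 1 M) above the separated molecules at B3LYP-D3(BJ)/def2-SVP in the gas phase that comes to 18.0 kcal/mol. Bending each partner has its price in electronic energy. The 13.6 kcal/mol of electronic energy to distort partner A, the 13.1 kcal/mol of electronic energy to distort partner B and the electronic interaction energy of -22.8 kcal/mol between them add up to the barrier of 3.9 kcal/mol in electronic energy above the separated molecules at B3LYP-D3(BJ)/def2-SVP in the gas phase. Where does the step end? It ends at a reaction energy of -22.0 kcal/mol in free energy (low modes after Grimme, 1 M) between the separate, relaxed molecules of the two sides at B3LYP-D3(BJ)/def2-SVP in the gas phase. Oxidised sulfur needs a larger basis than def2-SVP. On the same geometries the more reliable ωB97M-V/def2-TZVP gives this step an electronic barrier of 15.0 kcal/mol and a reaction energy of -14.9 kcal/mol in free energy.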